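`CC(=O)N(C)c1cccc[c:3]1[O:4][C:6](C)=[S:7]`

Which bonds change in this thiono compound, and how high is the barrier of the step?

The bonds to make and break are C3-S7 and C3-O4, and the reaction as drawn carries those labels: `CC(=O)N(C)c1cccc[c:3]1[O:4][C:6](C)=[S:7]>>CC(=O)N(C)c1cccc[c:3]1[S:7][C:6](C)=[O:4]`. As drawn, from left to right, this step is a 1,3 shift of an aryl group from oxygen to sulfur in O-aryl thiono compounds.

Let us read the reactant from the ring outward. It is a benzene ring with two substituents, and they stand on neighbouring ring carbons. One of these ring carbons is C3, which bears O4. The other bears a nitrogen atom, and that nitrogen carries a methyl group and an acetyl group, the three substituents of a tertiary amide nitrogen counting the ring. O4 is the bridge between the ring and the thiono group: it has one single bond to C3 and one single bond to C6. C6 carries a methyl group and has a double bond to S7, a terminal sulfur atom. The four reacting atoms are thus a chain, running C3, O4, C6, S7, with the ring carbon at one end and the sulfur at the other.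

The step joins the two ends of that chain. C3-S7 forms, and C3-O4 breaks. In the product the ring carbon C3 bears sulfur. C6-S7 drops to a single bond, S7 is now the bridge between the ring and C6, and O4-C6 rises to a double bond. O4 is now a terminal carbonyl oxygen on C6, and C6 bears the same methyl group as in the reactant.

One level throughout, B3LYP-D3(BJ)/def2-SVP, geometries and harmonic frequencies included; 298.15 K, an ideal gas at 1 atm; in this class one molecule passes through the saddle point; each barrier is taken from the reactant at its lowest located minimum. Three terms lead from the electronic barrier to the free energy of activation: zero-point energy, thermal enthalpy, and minus the temperature times the entropy, each as a change. -1.9 kcal/mol: that is the correction of this step, whose barrier is 41.7 kcal/mol in electronic energy and 39.8 kcal/mol in free energy. By itself the entropy term is -0.1 kcal/mol: on one molecule's way to the saddle point, translation and nearly all rotation stay as they were. 253 steps counted for the class: a median correction of -1.1 kcal/mol, four in five between -1.8 kcal/mol and -0.4 kcal/mol; this step's correction lies under that range. The rule to carry over: electronic barrier less 1.1 kcal/mol gives the barrier in free energy, within 0.7 kcal/mol for at least four in five counted steps. Applied here the rule yields 40.6 kcal/mol, the calculation 39.8 kcal/mol; that leaves 0.8 kcal/mol, which is outside the margin.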